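`CC(=O)[C@@H:3]([O:2][C:7](C)=[O:1])[CH2:6]c1ccccc1>>C[C:7]([OH:1])=[O:2].CC(=O)/[CH:3]=[CH:6]/c1ccccc1`

`CC(=O)[C@@H:3]([O:2][C:7](C)=[O:1])[CH2:6]C(C)C>>C[C:7]([OH:1])=[O:2].CC(=O)/[CH:3]=[CH:6]/C(C)C`

Read from left to right, both reactions drawn here are of one class: each is an ester pyrolysis (syn elimination of an acid from a carboxylic or carbonic ester).

Same in both: an acetate ester sitting on the alpha carbon of a methyl ketone. C3 is the stereocentre; it carries the ester oxygen O2, an acetyl group, one hydrogen and C6. O2 is tied to C7, the acetate carbonyl carbon, and C7 holds the carbonyl oxygen O1 and a methyl group. C6 is a methylene carbon, and one of its two hydrogens is H6.

Bonds, for both reactions at once: H6-O1 forms, H6-C6 breaks, C3-O2 breaks. Alongside those, C6-C3 rises to a double bond, O2-C7 rises to a double bond, and C7-O1 drops to a single bond. At the transition state the reacting atoms form a ring of six atoms: O1, C7, O2, C3, C6 and H6.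

The one change is the group on C6. The phenyl member has a phenyl ring there; the isopropyl member has an isopropyl group, bonded through its central carbon. Either way the changed group sits directly on a reacting atom, the carbon that gives up H6 and ends up in the new double bond.

Each reaction gives two products. One is acetic acid, with the former H6 now on O1, in both cases. The other is an enone, with the acetyl group on C3 and the changed group on C6, trans across the new double bond.

At 1.0 kcal/mol or less a gap counts as too close to call; each structure is the one optimised in the gas phase, with the solvent model added by a single-point calculation; the barriers are given in electronic energy, all of them at B3LYP-D3(BJ)/def2-SVP; both members' barriers are counted from the reactant at its lowest located minimum.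

In the gas phase the calculation gives 45.2 kcal/mol for the phenyl member and 46.8 kcal/mol for the isopropyl member; the gap is 1.6 kcal/mol, and the lower barrier is the phenyl member's.

In a conductor-like polarizable continuum model of acetonitrile one finds a barrier of 45.0 kcal/mol for the phenyl member and of 46.7 kcal/mol for the isopropyl member: the two lie 1.7 kcal/mol apart, and the phenyl member has the lower barrier.

The change from the gas phase to the conductor-like model of acetonitrile moves the phenyl member's barrier by -0.2 kcal/mol and the isopropyl member's by -0.1 kcal/mol; taken as the isopropyl member's barrier less the phenyl member's, the gap is +1.6 kcal/mol in the gas phase and +1.7 kcal/mol in the conductor-like model of acetonitrile, a move of 0.1 kcal/mol.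

Over 195 counted pairs, made of 216 reactions of this class, a barrier's move has a median size of 0.6 kcal/mol, a gap's move one of 0.6 kcal/mol, and eight of ten gaps move by no more than 1.4 kcal/mol; where the gap is called in the gas phase, in 136 pairs, the order holds in the conductor-like model of acetonitrile in 129, turns in none and is too close to call in 7; this pair is one of those counted.

Should a further pair of this class come up, the estimate of the gap in the conductor-like model of acetonitrile is the gap in the gas phase, to within 1.4 kcal/mol in eight cases of ten; a single barrier moves no further here than a gap: 0.6 kcal/mol in the median against 0.6 kcal/mol; these numbers are on the change of medium alone, not on how true the continuum model is.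

The gap of this pair moves by 0.1 kcal/mol, which lies within the 1.4 kcal/mol that covers eight cases of ten; the phenyl member has the lower barrier in the gas phase and in the conductor-like model of acetonitrile alike: the order holds.

How often such an estimate holds was counted on some computed cases of the class; for further cases it may hold less often.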